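The forecaster in this case had the structures, the bonds that change, the level and the medium in front of it, and the question of which path was meant. It had no energy, no distance and no bond order from the calculation. The step as drawn is `OC[C:6](COC/[CH:8]=[CH:1]/[CH:9]=[CH2:5])=[CH2:7]>>OC[C@@:6]12COC[C@@H:8]1[CH:1]=[CH:9][CH2:5][CH2:7]2`. As drawn, from left to right, this step is an intramolecular Diels-Alder reaction.

The structures can be read without any computing. The four carbons C8, C1, C9 and C5 make up the diene, and C6 and C7 are the carbons of the alkene. An ether tether of two methylene groups and one oxygen atom runs from C8 to C6, and C6 also carries a hydroxymethyl group. The bonds C5-C7 and C8-C6 form. C9-C1 rises to a double bond, while C5-C9, C1-C8 and C7-C6 each drop to a single bond. The product as drawn holds a five-membered ring with one oxygen atom, fused to a six-membered ring of carbon atoms. The path discussed here is the one whose transition state is cis.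

From these structures the forecaster reasoned that neither partner carried a strongly polarizing group. It reasoned that the barrier would come mainly from the intrinsic cost of concerted bond reorganization and from folding the short tether into the new ring. The forecaster expected C8-C6 to be the longer of the two forming bonds at the transition state. C6 would become a quaternary carbon, and the forecaster argued that this would make the approach of C8 harder. The tether should pull those two atoms towards each other, but the forecaster judged that effect to be the weaker one. The forecaster thought C5-C7 would be the shorter bond, since it would join two unsubstituted termini. Both bonds should still be some way from their final lengths, and the forecaster concluded that the transition state would be central on the path.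

The calculation takes up these questions in turn. The level is ωB97M-V/def2-TZVP//B3LYP-D3(BJ)/def2-SVP in the gas phase, the energies are given in electronic energy and a barrier is counted from the reactant at its lowest located minimum, unless something else is named. For this step the computed climb comes out as a barrier of 25.9 kcal/mol at ωB97M-V/def2-TZVP//B3LYP-D3(BJ)/def2-SVP in the gas phase, in electronic energy, above the reactant at its lowest located minimum. The blind forecast of 27.0 kcal/mol for the barrier in electronic energy above the reactant at its lowest located minimum at ωB97M-V/def2-TZVP//B3LYP-D3(BJ)/def2-SVP in the gas phase proved 1.1 kcal/mol too high, which counts as a hit. Between the two ends of the step lies a reaction energy of -39.8 kcal/mol at ωB97M-V/def2-TZVP//B3LYP-D3(BJ)/def2-SVP in the gas phase, in electronic energy, between the reactant and the product, each at its lowest located minimum.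

The structure at the top of the barrier has a single imaginary frequency of 467i cm-1. Its geometry shows a C5-C7 distance of 2.17 Å at the transition state. The forecast of 2.20 Å for C5-C7 proved 0.03 Å too long, which counts as a hit. The other forming bond appears as a C8-C6 distance of 2.36 Å. The forecast of 2.35 Å for C8-C6 proved 0.01 Å too short, which counts as a hit. Of the stretching of the two forming bonds in the imaginary mode, C5-C7 makes up 65%. The path ends with a C5-C7 distance of 1.53 Å at the product end of the path and a C8-C6 distance of 1.57 Å.

How far the bonds have come at the saddle point is a matter of bond orders. Charges are IAO charges and bond orders are Wiberg bond orders in the IAO basis, at B3LYP-D3(BJ)/def2-SVP. Among the bonds of the diene unit the optimised structure has C5-C9 with a bond order of 1.48 at the transition state, C1-C8 with a bond order of 1.51 and C9-C1 with a bond order of 1.37. The alkene contributes C7-C6 with a bond order of 1.49. The forming bonds appear as C5-C7 with a bond order of 0.41 and C8-C6 with a bond order of 0.28. C5-C7 has covered 40% of the way to its product bond order, and C8-C6 has covered 29% of the way to its product bond order. Along the path the bonds change in one stage. On average the two forming bonds stand at 35% of their change in bond order at the transition state. The blind forecast that the transition state would be central does not hold: this is an early transition state.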